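Notes to self on the cyano shift that closes an aziridine. What the forecaster could see: the two drawn structures, the list of bonds that change, the method and the medium. What it could not see: any energy, any length, any bond order from the calculation.

The structures, so I can find my way back. The reactant is `C/[CH:9]=[C:8](\O)C[NH:4][C:7]#N`. N4 carries the cyano carbon C7 and is tied through one methylene group to C8. C8 bears the hydroxyl group and is drawn with a double bond to C9, which carries a methyl group. The product is `C[CH:9]([C:7]#N)[C:8]1(O)C[NH:4]1`. There C7 sits on C9, and N4, C8 and the methylene carbon make a three-membered ring. Reading one against the other: C9-C7 forms, N4-C8 forms, N4-C7 breaks. In the drawing C8-C9 drops to a single bond. The reacting atoms N4, C7, C9 and C8 form a ring of four atoms at the transition state.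

Now the forecast, retold briefly. The forecaster reasoned that the product wins nothing over the reactant, since the enol double bond and its conjugation with the hydroxyl oxygen would be given up for a small ring. It therefore expected an energy-costing step, and it expected a transition state that looks like the product. On the barrier, the forecaster thought that moving a cyano carbon from nitrogen to carbon through a four-membered array should be costly in itself. The forecaster argued that the hydroxyl group should help C9 attack the cyano carbon. It also reasoned that N4 would have to turn from a cyanamide nitrogen into a nucleophile toward C8 in the same motion, and it judged those two demands to be at odds. A costly climb was what it expected. On geometry, the forecaster pictured N4-C7 as already stretched well beyond its starting length at the saddle point. It expected N4-C8 to be longer still, since ring closure was thought to trail the cyano migration.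

On to the computed geometry, taking the nitrogen bonds one at a time. The bond that has to go starts with N4-C7 at 1.34 Å at the reactant end of the path, and the optimised saddle point has N4-C7 at 1.61 Å at the transition state. For this breaking bond, the forecast of 1.95 Å for N4-C7 is 0.34 Å longer than the calculated value. The ring-closing contact shows N4-C8 at 1.84 Å, on its way to N4-C8 at 1.45 Å at the product end of the path. The blind forecast of 2.05 Å for N4-C8 at the transition state is 0.21 Å longer than the calculated value. Side by side, N4-C7 at the transition state, 1.61 Å, is shorter than N4-C8, 1.84 Å. The new carbon-carbon bond completes the set, with C9-C7 at 1.58 Å at the transition state and C9-C7 at 1.47 Å at the product end of the path.

Next question: how far has each bond come? A definition is needed here: by bond order is meant the Wiberg bond order in the IAO basis, by charge the IAO charge, at B3LYP-D3(BJ)/def2-SVP. In these terms C9-C7 stands at 80% of its change in bond order at the transition state, while N4-C8 stands at 50% of its change in bond order and N4-C7 stands at 43% of its change in bond order. The old double bond is found with a C8-C9 bond order of 1.03. As for the sequence, along the path C9-C7 changes before N4-C7, and along the path N4-C8 and N4-C7 change together. Along the path the bonds change in one stage. The same analysis gives a synchronicity of 0.81 at the transition state. Averaging is the way to place the saddle point on the path: on average the three forming and breaking bonds stand at 58% of their change in bond order at the transition state. Regarding its position, the blind forecast that the transition state would be late does not hold: the saddle point is central.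

A quick look at the charges on the two carbons of the former enol. C8 goes from 0.18 e on C8 at the reactant end of the path to 0.34 e on C8 at the transition state. C9 goes from -0.22 e on C9 at the reactant end of the path to -0.18 e on C9 at the transition state.

Energies come at the end of these notes. The convention: barriers are counted from the minimum at the reactant end of the path; unless something else is named they are given in electronic energy, in the gas phase, at ωB97M-V/def2-TZVP//B3LYP-D3(BJ)/def2-SVP. The two minima are linked by a reaction energy in electronic energy between the minima at the two ends of the path at ωB97M-V/def2-TZVP//B3LYP-D3(BJ)/def2-SVP in the gas phase that comes to 5.8 kcal/mol. The climb to the four-membered saddle point comes out as a 68.8 kcal/mol barrier in electronic energy above the minimum at the reactant end of the path at ωB97M-V/def2-TZVP//B3LYP-D3(BJ)/def2-SVP in the gas phase. Against that figure, the blind forecast of 48.0 kcal/mol for the barrier in electronic energy above the minimum at the reactant end of the path at ωB97M-V/def2-TZVP//B3LYP-D3(BJ)/def2-SVP in the gas phase lies 20.8 kcal/mol under the calculated value.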